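Note to self, start with the groups in `C[C:4](C)=[S+:5][O-:1].C[C:3]#[C:9]c1ccc(C#N)cc1>>C[C:4]1(C)[S:5][O:1][C:9](c2ccc(C#N)cc2)=[C:3]1C`. C4 carries two methyl groups and no hydrogen, and it is doubly bonded to S5. S5 bears a formal positive charge and holds O1, which bears a formal negative charge. That partner is a three-atom chain, C4 to S5 to O1, with C4 and O1 as its ends. The other partner is an alkyne with C3 triple-bonded to C9. C3 carries one methyl group. C9 carries a benzene ring with a cyano group para to the alkyne. The two alkyne carbons are therefore different: methyl on one, aryl on the other.

Now read the product against that. C4 is joined to C3, and O1 is joined to C9. The methyl-bearing alkyne carbon ends up next to the carbon with the two methyl groups, and the aryl-bearing carbon ends up carrying oxygen. Two bonds form, C4-C3 and O1-C9. C4-S5 drops to a single bond, and C3-C9 drops to a double bond. The formal charges on S5 and O1 are gone in the product, where S5 has two single bonds, one to C4 and one to O1. The product as drawn holds a five-membered ring, running C4, S5, O1, C9, C3 and back to C4.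

At the transition state the reacting atoms form a ring of five atoms. What does it cost to reach that saddle point?

Energies are electronic, at B3LYP-D3(BJ)/def2-SVP; the barrier is counted from the complex of the two partners; each number in a solvent rests on single points at the gas-phase geometries and is set against the gas phase; 0.5 kcal/mol or less counts as about the same. The calculation finds a barrier of 24.0 kcal/mol in the gas phase. The aryl group stays on C9 from start to end, and its cyano group takes part in no bond change. With the conductor-like model, acetonitrile raises the barrier by 1.0 kcal/mol; toluene raises it by 0.5 kcal/mol: the second counts as about the same as in the gas phase. The methyl groups on C3 and C4 also stay where they are drawn. With SMD, acetonitrile raises the barrier by 1.0 kcal/mol; toluene raises it by 0.8 kcal/mol. Which of the two continuum models is used, the conductor-like one or SMD, moves the barrier by no more than 0.5 kcal/mol for either solvent. By charge is meant the IAO charge. The labelled atoms are C4, S5 and O1 of the sulfur partner and C3 and C9 of the alkyne, and at them C4-C3 and O1-C9 form, C4-S5 drops to a single bond, C3-C9 drops to a double bond, and S5-O1 is drawn single on both sides. At the transition state the labelled atoms bear 0.38 e less charge, signs aside, than at the reactant end of the path. Of every 100 steps computed alike whose labelled atoms bear over 0.10 e less charge, signs aside, at the transition state, acetonitrile in the conductor-like model lowers the barrier in 31, leaves it about the same in 36 and raises it in 33: this step is one of the 33 with the higher barrier; in SMD acetonitrile raises this step's barrier.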